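Look at the step as drawn, `C=C/[CH:7]=[N+:3](/C)[O-:2].C1CC1[C:5]#[CH:9]>>C=C[C@@H:7]1[N:3](C)[O:2][CH:9]=[C:5]1C1CC1`, and start with the groups on the reacting atoms. C7 carries a vinyl group and one hydrogen. Its neighbour N3 carries a methyl group and the positive formal charge, and O2 carries the negative one. On the other partner, C5 bears the cyclopropyl group, and C9 is the terminal carbon with its hydrogen. The step drawn here, read from left to right, is a 1,3-dipolar cycloaddition of a nitrone to an alkyne. Which bonds must change? C7-C5 and O2-C9 form and close a ring of five atoms, C7-N3 drops to a single bond, and C5-C9 drops to a double bond. The vinyl and cyclopropyl groups end up on neighbouring ring atoms.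

What could you foresee from this alone? The forecaster reasoned that the two groups would have to pass each other on their way to those neighbouring atoms, so that this orientation should cost more than the opposite one. It also thought that the vinyl group would keep the nitrone conjugated and would make bending at C7 slightly dearer. For the reaction energy the forecaster reasoned that two sigma bonds would replace an alkyne pi bond and the formal double bond of the nitrone. It expected the lost conjugation, the new ring and the weak nitrogen-oxygen bond to do no more than trim the energy released.

So how high is the climb? What follows is electronic energy at ωB97M-V/def2-TZVP on geometries from B3LYP-D3(BJ)/def2-SVP in the gas phase, with each barrier counted from the separated molecules, wherever nothing else is named. The calculation gives a barrier of 16.0 kcal/mol above the separated molecules, in electronic energy at ωB97M-V/def2-TZVP//B3LYP-D3(BJ)/def2-SVP in the gas phase. The blind forecast of 18.0 kcal/mol for the barrier in electronic energy above the separated molecules at ωB97M-V/def2-TZVP//B3LYP-D3(BJ)/def2-SVP in the gas phase lies 2.0 kcal/mol over the calculated value and counts as a hit.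

You can quote that same saddle point in other kinds of energy, so let us walk through them. Next comes a barrier of 17.0 kcal/mol above the separated molecules, in electronic energy with zero-point energy at ωB97M-V/def2-TZVP//B3LYP-D3(BJ)/def2-SVP in the gas phase. Then you meet a barrier of 16.5 kcal/mol above the separated molecules, in enthalpy at ωB97M-V/def2-TZVP//B3LYP-D3(BJ)/def2-SVP in the gas phase. The step to free energy brings a barrier of 29.5 kcal/mol above the separated molecules, in free energy (harmonic, 1 atm) at ωB97M-V/def2-TZVP//B3LYP-D3(BJ)/def2-SVP in the gas phase. A change of standard state gives a barrier of 27.6 kcal/mol above the separated molecules, in free energy (harmonic, 1 M) at ωB97M-V/def2-TZVP//B3LYP-D3(BJ)/def2-SVP in the gas phase.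

What is the treatment of low modes after Grimme? Each vibration's entropy is placed between that of a harmonic oscillator and that of a free rotor, the softer the vibration the closer to the rotor, while zero-point energy and enthalpy stay harmonic. With it you read a barrier of 30.2 kcal/mol above the separated molecules, in free energy (low modes after Grimme, 1 atm) at ωB97M-V/def2-TZVP//B3LYP-D3(BJ)/def2-SVP in the gas phase. Its partner on the other standard state is a barrier of 28.3 kcal/mol above the separated molecules, in free energy (low modes after Grimme, 1 M) at ωB97M-V/def2-TZVP//B3LYP-D3(BJ)/def2-SVP in the gas phase.

And the level of theory? Level after level on the same structures (the saddle point and the minima on both sides, from B3LYP-D3(BJ)/def2-SVP), the barrier in electronic energy above the separated molecules in the gas phase reads 12.1 kcal/mol at B3LYP-D3(BJ)/def2-SVP, 17.1 kcal/mol at B3LYP-D3(BJ)/def2-TZVP, 10.5 kcal/mol at PBE0-D3(BJ)/def2-SVP, 14.1 kcal/mol at ωB97X-D/def2-SVP and 16.0 kcal/mol at ωB97M-V/def2-TZVP. Now compare each with the level of the geometry. From B3LYP-D3(BJ)/def2-SVP to B3LYP-D3(BJ)/def2-TZVP//B3LYP-D3(BJ)/def2-SVP the barrier, counted from the separated molecules, rises by 5.0 kcal/mol; both barriers are in electronic energy in the gas phase. From B3LYP-D3(BJ)/def2-SVP to PBE0-D3(BJ)/def2-SVP//B3LYP-D3(BJ)/def2-SVP the barrier, counted from the separated molecules, falls by 1.6 kcal/mol; both barriers are in electronic energy in the gas phase. From B3LYP-D3(BJ)/def2-SVP to ωB97X-D/def2-SVP//B3LYP-D3(BJ)/def2-SVP the barrier, counted from the separated molecules, rises by 2.0 kcal/mol; both barriers are in electronic energy in the gas phase.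

What about the medium? At B3LYP-D3(BJ)/def2-SVP, in electronic energy, a conductor-like polarizable continuum model of toluene in place of the gas phase raises the barrier, counted from the separated molecules, by 2.3 kcal/mol. At B3LYP-D3(BJ)/def2-SVP, in electronic energy, the SMD (solvation model based on density) continuum model of toluene in place of the gas phase raises the barrier, counted from the separated molecules, by 2.5 kcal/mol. Now take the other solvent. At B3LYP-D3(BJ)/def2-SVP, in electronic energy, a conductor-like polarizable continuum model of acetonitrile in place of the gas phase raises the barrier, counted from the separated molecules, by 4.1 kcal/mol. At B3LYP-D3(BJ)/def2-SVP, in electronic energy, the SMD (solvation model based on density) continuum model of acetonitrile in place of the gas phase raises the barrier, counted from the separated molecules, by 3.8 kcal/mol.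

Where does the step lead? The path has a reaction energy that comes to -35.3 kcal/mol between the minima at the two ends of the path, in electronic energy at B3LYP-D3(BJ)/def2-SVP in the gas phase. The calculation finds a reaction energy that comes to -39.5 kcal/mol between the minima at the two ends of the path, in electronic energy at ωB97M-V/def2-TZVP//B3LYP-D3(BJ)/def2-SVP in the gas phase. The step has a reaction energy that comes to -44.1 kcal/mol between the separate, relaxed molecules of the two sides, in electronic energy at ωB97M-V/def2-TZVP//B3LYP-D3(BJ)/def2-SVP in the gas phase. The blind forecast of -38.0 kcal/mol for the reaction energy in electronic energy between the separate, relaxed molecules of the two sides at ωB97M-V/def2-TZVP//B3LYP-D3(BJ)/def2-SVP in the gas phase lies 6.1 kcal/mol over the calculated value.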